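For the step `O=[S:4]1(=O)[CH2:3][CH:6]=[CH:9][C:10](c2ccc(F)cc2)=[CH:5][CH2:7]1>>O=[S:4]=O.Fc1ccc(/[C:10](=[CH:9]/[CH:6]=[CH2:3])[CH:5]=[CH2:7])cc1`, how high is the barrier, how long are the two breaking carbon-sulfur bonds at the transition state, and what does that transition state look like?

The forecaster thought that one event would break C3-S4 and C7-S4 and would send S4 off with its two oxygens as sulfur dioxide. The step drawn here, read from left to right, is a cheletropic loss of sulfur dioxide from a 2,7-dihydrothiepine 1,1-dioxide to a hexa-1,3,5-triene whose middle double bond is cis along the chain.

The reactant is a seven-membered ring. S4 carries two oxygens and is bonded to the two methylene carbons C3 and C7. C3 is bonded to C6 and C7 is bonded to C5. The ring double bonds as drawn are C6-C9 and C10-C5, and the fluorophenyl group stands on C10. Two bonds break, C3-S4 and C7-S4. On the way to the triene, C3-C6 rises to a double bond, C9-C10 rises to a double bond and C5-C7 rises to a double bond, while C6-C9 drops to a single bond and C10-C5 drops to a single bond. The chain of the product runs C3, C6, C9, C10, C5, C7.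

The forecaster reasoned that the great stability of sulfur dioxide and of the conjugated triene would drive the loss. It expected the barrier to lie well below that of the same kind of loss from a simple six-membered sulfone. It reasoned that each carbon-sulfur bond would have to stretch before the electron pairs could move into the new double bonds. The fluorophenyl group on C10 was thought to matter in a small way. The forecaster reasoned that radical or charge character at C7 should spread through C10-C5 into the aryl ring, so C7-S4 should stretch slightly further than C3-S4. C3 would have only the C6-C9 double bond beside it, with no aryl group on that bond. The forecaster expected the difference to stay small because both bonds would break in one event and the aryl ring would be a spectator at the far end. It guessed a length for each breaking bond at the transition state, with C3-S4 the shorter of the two. The forecaster reasoned that the great stability of the product side should keep the bond stretching short of the midpoint at the transition state. It expected a substantial shift of bonding all the same, and it concluded that the transition state would be central.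

Now the energy. For all energies here, the level is ωB97M-V/def2-TZVP//B3LYP-D3(BJ)/def2-SVP in the gas phase and the energies are given in electronic energy, unless something else is named; a barrier is counted from the reactant at its lowest located minimum. The climb out of the ring comes to a barrier in electronic energy above the reactant at its lowest located minimum at ωB97M-V/def2-TZVP//B3LYP-D3(BJ)/def2-SVP in the gas phase that comes to 40.2 kcal/mol. The blind forecast of 27.0 kcal/mol for the barrier in electronic energy above the reactant at its lowest located minimum at ωB97M-V/def2-TZVP//B3LYP-D3(BJ)/def2-SVP in the gas phase was 13.2 kcal/mol too low. For the step as a whole, the calculation has a reaction energy of 21.6 kcal/mol in electronic energy between the separate, relaxed molecules of the two sides at ωB97M-V/def2-TZVP//B3LYP-D3(BJ)/def2-SVP in the gas phase. The guess that the stability of the products would drive the loss does not hold in electronic energy at this level: the step is uphill.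

How long are the breaking bonds at the saddle point? The path takes the first of them from C3-S4 at 1.85 Å at the reactant end of the path to C3-S4 at 2.24 Å at the transition state. The forecast of 2.35 Å for C3-S4 was 0.11 Å too long, which counts as a hit. The second goes from C7-S4 at 1.85 Å at the reactant end of the path to C7-S4 at 2.53 Å at the transition state. The forecast of 2.45 Å for C7-S4 was 0.08 Å too short, which counts as a hit. Set side by side, C3-S4 at the transition state, 2.24 Å, is shorter than C7-S4, 2.53 Å.

What remains is the look of the transition state. Bond orders are Wiberg bond orders in the IAO basis and charges are IAO charges, at B3LYP-D3(BJ)/def2-SVP. The two breaking bonds show a C3-S4 bond order of 0.34 at the transition state and a C7-S4 bond order of 0.19. Along the carbon chain, the optimised structure has a C3-C6 bond order of 1.44, a C9-C10 bond order of 1.45 and a C5-C7 bond order of 1.61. Beside these stand a C6-C9 bond order of 1.37 and a C10-C5 bond order of 1.26. The departing sulfur goes from S4 with a charge of 1.90 e at the reactant end of the path to S4 with a charge of 1.47 e at the transition state.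

How far has each breaking bond come? C3-S4 stands at 56% of its change in bond order, and C7-S4 stands at 74% of its change in bond order. At the transition state, C7-S4 is further along than C3-S4. The two breaking bonds have made 65% of their change in bond order on average at the transition state. The blind forecast that the transition state would be central does not hold: the transition state is late.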